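The bonds to break in `CN(C)[C@@H]1C[C@@:2]2(C)[N:9]=[N:5][C@@H:1]1[N:6]=[N:3]2>>CN(C)[C@@H]1C[C:2](C)=[N:9][N:5]=[CH:1]1.[N:6]#[N:3]` are C2-N3 and N6-C1, and no new connection between atoms has to be made. The rest is a reshuffling of bond order. C2-N9 rises to a double bond. C1-N5 rises to a double bond as well. N5-N9 drops to a single bond. N3-N6 rises to a triple bond, and those two atoms leave as nitrogen gas, `N#N`.

Now to the starting material. C1 and C2 are the two bridgehead carbons of a cage, and three bridges of two atoms each run between them. One bridge is N5 and N9, joined by a double bond. A second is N3 and N6, also joined by a double bond. The third is all carbon: a methylene group next to C2, and next to C1 a ring carbon that carries a hydrogen and the dimethylamino group. C2 also carries a methyl group, and C1 a hydrogen. The cage holds eight ring atoms, four of them nitrogen.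

Take out the N3-N6 bridge and one six-membered ring remains, made of C1, N5, N9, C2, the methylene carbon and the carbon with the dimethylamino group. That ring now has double bonds at C1-N5 and C2-N9, linked through the single bond N5-N9. C1 and C2 are stereocentres in the reactant and are not in the ring product; the carbon with the dimethylamino group stays a stereocentre. Bonds to the methyl group and the dimethylamino group stay as they are.

How high is the barrier to breaking C2-N3 and N6-C1? Energies are electronic, at B3LYP-D3(BJ)/def2-SVP; the barrier is counted from the minimum at the reactant end of the path; each number in a solvent rests on single points at the gas-phase geometries and is set against the gas phase; 0.5 kcal/mol or less counts as about the same. The calculation finds a barrier of 9.4 kcal/mol in the gas phase for this step. For acetonitrile, the conductor-like model lowers the barrier by 0.1 kcal/mol; SMD raises it by 0.1 kcal/mol: both count as about the same as in the gas phase. For toluene, the conductor-like model leaves the barrier unchanged to the tenth of a kcal/mol; SMD leaves it unchanged to the tenth of a kcal/mol: both count as about the same as in the gas phase. Acetonitrile and toluene leave the barrier about where the other does, 0.1 kcal/mol apart, both in the conductor-like model. The charges are IAO charges. The labelled atoms are C1 and C2, the two bridgehead carbons, and N3, N5, N6 and N9, the four ring nitrogens; C2-N3 and N6-C1 break at them, C2-N9 and C1-N5 rise to double bonds, N5-N9 drops to a single bond and N3-N6 rises to a triple bond. Signs aside, the labelled atoms bear about as much charge at the transition state as at the reactant end of the path. Of every 100 steps computed alike whose labelled atoms bear about as much charge, signs aside, at the transition state, acetonitrile in the conductor-like model lowers the barrier in 51, leaves it about the same in 33 and raises it in 16: this step is one of the 33 with about the same barrier; in SMD acetonitrile leaves this step's barrier about the same.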